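`FC(F)[C:4]([CH:8]=[C:2]=[O:1])=[O:7].C[C:5]#[CH:3]>>C[c:5]1[o:7][c:4](C(F)F)[cH:8][c:2](=[O:1])[cH:3]1`

`FC(F)[C:4]([CH:8]=[C:2]=[O:1])=[O:7].CO[C:5]#[CH:3]>>CO[c:5]1[o:7][c:4](C(F)F)[cH:8][c:2](=[O:1])[cH:3]1`

The pair shown is made of two reactions of a single class: from left to right as drawn, a [4+2] cycloaddition of an alpha-oxoketene with an alkyne to a 4H-pyran-4-one each time.

One group separates the two: the methyl member has a methyl group on C5 where the methoxy member has a methoxy group, joined to C5 through its oxygen. On the left-hand side of each reaction stand two molecules. One is the alpha-oxoketene, in which the ketene chain O1, C2, C8 is attached to the ketone carbon C4, and C4 bears O7 and a difluoromethyl group. The other is the alkyne, with C5 and the terminal carbon C3. On the right-hand side stands one molecule, a six-membered ring of O7, C4, C8, C2, C3 and C5, with O1 as the carbonyl oxygen on C2. Two bonds are new in both members: O7-C5 and C2-C3. No bond of the left-hand side is gone from the right-hand side. Of the bonds present on both sides, O7-C4 drops to a single bond, C8-C2 drops to a single bond, C5-C3 drops to a double bond and C4-C8 rises to a double bond. The changed group sits directly on C5, an atom whose bonds change: on the left-hand side this is an alkyne carbon, and on the right-hand side the ring carbon between O7 and C3.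

The same structures, those optimised at B3LYP-D3(BJ)/def2-SVP, are used at both levels; gas phase and electronic energy are common to the four reaction energies; either member's reaction energy is a difference between the separate, relaxed molecules of the two sides: right-hand side less left-hand side; reaction energies are ranked with their signs, the more negative being the lower, and not ranked at 1.0 kcal/mol or less apart.

The reaction energies at B3LYP-D3(BJ)/def2-SVP are -62.8 kcal/mol (the methyl member) and -73.5 kcal/mol (the methoxy member), so that the methoxy member lies 10.7 kcal/mol lower.

Taken at B3LYP-D3(BJ)/def2-TZVP, the reaction energy is -55.5 kcal/mol in the methyl member's case and -65.9 kcal/mol in the methoxy member's; the difference comes to 10.4 kcal/mol, and the lower value belongs to the methoxy member.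

Run the methoxy member's reaction forwards and the methyl member's backwards, on paper: the energy of that exchange is the methoxy member's reaction energy less the methyl member's.

The step from B3LYP-D3(BJ)/def2-SVP to B3LYP-D3(BJ)/def2-TZVP changes the reaction energy of the methyl member by +7.3 kcal/mol and that of the methoxy member by +7.6 kcal/mol: the difference goes from -10.7 kcal/mol to -10.4 kcal/mol, a change of 0.3 kcal/mol.

In this class, where 333 pairs of 229 reactions are counted, signs aside, the median is 7.8 kcal/mol for a reaction energy's shift and 0.3 kcal/mol for a difference's change, and 0.7 kcal/mol bounds the change in eight pairs out of ten; for the 217 pairs that can be ranked at B3LYP-D3(BJ)/def2-SVP, the ranking at B3LYP-D3(BJ)/def2-TZVP is the same in 210, reversed in none and too close to call in 7; that count includes this pair.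

For one more pair from the class, take the difference at B3LYP-D3(BJ)/def2-TZVP to be its value at B3LYP-D3(BJ)/def2-SVP: within 0.7 kcal/mol of that value eight times out of ten; in 210 of the 217 ranked pairs the lower member stays the same; the 0.3 kcal/mol of a difference compares with 7.8 kcal/mol for a reaction energy on its own: at least double; whether either level is right in itself, these counts do not say.

Carried over unchanged, this pair's difference would be off by 0.3 kcal/mol, within the 0.7 kcal/mol allowed; and the methoxy member keeps the lower reaction energy from B3LYP-D3(BJ)/def2-SVP to B3LYP-D3(BJ)/def2-TZVP.

How often such an estimate holds was counted on some computed cases of the class; for further cases it may hold less often.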